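The structures in `CC/[CH:5]=[N+:7](/C)[O-:1].O=C/[CH:6]=[CH:8]/C(F)(F)F>>CC[C@H:5]1[N:7](C)[O:1][C@@H:8](C(F)(F)F)[C@@H:6]1C=O` show which groups stand at the reacting atoms: C5 carries an ethyl group and a hydrogen, N7 carries a methyl group and O1, C6 bears the formyl group, and C8 bears the trifluoromethyl group. The step drawn here, read from left to right, is a 1,3-dipolar cycloaddition of a nitrone to an alkene. In the drawn product C5-C6 and O1-C8 are new bonds, and C5-N7 and C6-C8 each drop to a single bond. A five-membered ring of C5, C6, C8, O1 and N7 closes. The saddle point of this step has the endo shape, with the formyl group s-cis to the reacting C6-C8 double bond.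

The forecaster reasoned that the aldehyde would lower the empty orbital of the alkene. It expected this to ease the barrier. It expected the trifluoromethyl group to slow bond formation at C8. For the overall energy, the forecaster reasoned that two pi bonds would trade for two sigma bonds. The forecaster concluded that the product should lie clearly below the separated reactants.

Before any number, a convention is needed: unless the sentence names something else, read every energy as electronic energy at ωB97M-V/def2-TZVP on geometries from B3LYP-D3(BJ)/def2-SVP in the gas phase and every barrier as measured from the separated molecules. On that footing the saddle point carries a 3.9 kcal/mol barrier at ωB97M-V/def2-TZVP//B3LYP-D3(BJ)/def2-SVP in the gas phase, in electronic energy, above the separated molecules. The blind forecast of 13.0 kcal/mol for the barrier in electronic energy above the separated molecules at ωB97M-V/def2-TZVP//B3LYP-D3(BJ)/def2-SVP in the gas phase was 9.1 kcal/mol too high.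

That figure is only the first of several kinds of energy. Next in the sequence comes a 5.5 kcal/mol barrier at ωB97M-V/def2-TZVP//B3LYP-D3(BJ)/def2-SVP in the gas phase, in electronic energy with zero-point energy, above the separated molecules. Enthalpy brings a 4.9 kcal/mol barrier at ωB97M-V/def2-TZVP//B3LYP-D3(BJ)/def2-SVP in the gas phase, in enthalpy, above the separated molecules. Free energy gives a 19.5 kcal/mol barrier at ωB97M-V/def2-TZVP//B3LYP-D3(BJ)/def2-SVP in the gas phase, in free energy (harmonic, 1 atm), above the separated molecules. At B3LYP-D3(BJ)/def2-SVP in the gas phase, free energy (harmonic, 1 atm) in place of electronic energy raises the barrier, counted from the separated molecules, by 15.6 kcal/mol.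

The treatment of low modes after Grimme gives each vibration an entropy between that of a harmonic oscillator and that of a free rotor, closer to the rotor the softer the vibration, while zero-point energy and enthalpy stay harmonic. With it the calculation arrives at a 19.9 kcal/mol barrier at ωB97M-V/def2-TZVP//B3LYP-D3(BJ)/def2-SVP in the gas phase, in free energy (low modes after Grimme, 1 atm), above the separated molecules. A change of standard state yields a 17.6 kcal/mol barrier at ωB97M-V/def2-TZVP//B3LYP-D3(BJ)/def2-SVP in the gas phase, in free energy (harmonic, 1 M), above the separated molecules. The same change applied to the low-mode treatment yields an 18.0 kcal/mol barrier at ωB97M-V/def2-TZVP//B3LYP-D3(BJ)/def2-SVP in the gas phase, in free energy (low modes after Grimme, 1 M), above the separated molecules.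

All of these count from the separated molecules, and the partners also offer a second starting point. From their complex the saddle point stands at a 10.2 kcal/mol barrier at ωB97M-V/def2-TZVP//B3LYP-D3(BJ)/def2-SVP in the gas phase, in electronic energy, above the complex of the two partners. The corresponding free-energy figure is a 12.6 kcal/mol barrier at ωB97M-V/def2-TZVP//B3LYP-D3(BJ)/def2-SVP in the gas phase, in free energy (harmonic, 1 atm), above the complex of the two partners. With the low-mode treatment the figure is an 11.8 kcal/mol barrier at ωB97M-V/def2-TZVP//B3LYP-D3(BJ)/def2-SVP in the gas phase, in free energy (low modes after Grimme, 1 atm), above the complex of the two partners.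

How far apart do the two zeros lie? Counted from the complex of the two partners the barrier in electronic energy at B3LYP-D3(BJ)/def2-SVP in the gas phase is 11.1 kcal/mol higher than counted from the separated molecules. One caution: in a basis of this size each partner borrows the other's basis functions once the two are close, which lowers the complex and the transition state by a few kcal/mol against the separated molecules (basis-set superposition).

The step leads to the ring. The path has a reaction energy of -26.8 kcal/mol at ωB97M-V/def2-TZVP//B3LYP-D3(BJ)/def2-SVP in the gas phase, in electronic energy, between the minima at the two ends of the path. It also has a reaction energy of -18.8 kcal/mol at B3LYP-D3(BJ)/def2-SVP in the gas phase, in electronic energy, between the minima at the two ends of the path. The two sides have a reaction energy of -33.2 kcal/mol at ωB97M-V/def2-TZVP//B3LYP-D3(BJ)/def2-SVP in the gas phase, in electronic energy, between the separate, relaxed molecules of the two sides. The blind forecast of -26.0 kcal/mol for the reaction energy in electronic energy between the separate, relaxed molecules of the two sides at ωB97M-V/def2-TZVP//B3LYP-D3(BJ)/def2-SVP in the gas phase was 7.2 kcal/mol too high.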